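`CO[C:9](C)=[C:3]=O.c1csc([CH:8]=[O:2])c1`

Two bonds have to be made here, C9-C8 and C3-O2, and on the board C9-C3 drops to a single bond and C8-O2 drops to a single bond. Let us look at what carries those atoms. In `CO[C:9](C)=[C:3]=O`, C9 bears the methoxy group and the methyl group, and C3 is the central carbon of the ketene, with its own oxygen. In `[O:2]=[CH:8]c1cccs1`, C8 is the aldehyde carbon, bearing the thiophene ring, and O2 is the aldehyde oxygen. Joining the two gives `CO[C@@:9]1(C)[C:3](=O)[O:2][C@@H:8]1c1cccs1`, where C9, C3, O2 and C8 make up a four-membered ring. C3 still carries its own oxygen as a carbonyl group, and C9 and C8 are both drawn as stereocentres.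

We have one saddle point for this step. It and the minima on both sides are optimised at B3LYP-D3(BJ)/def2-SVP, and every other level we consider is a single point on those geometries. How high is the barrier, and what number does each level write beside it? What follows is electronic energy at B3LYP-D3(BJ)/def2-SVP in the gas phase wherever nothing else is named, with each barrier counted from the separated molecules.

The calculation gives the step a barrier in electronic energy above the separated molecules at B3LYP-D3(BJ)/def2-SVP in the gas phase that comes to 8.3 kcal/mol. Now we go down the board one line at a time. Here we write down a barrier in electronic energy above the separated molecules at B3LYP/def2-SVP//B3LYP-D3(BJ)/def2-SVP in the gas phase that comes to 14.5 kcal/mol. The next line on the board, with another basis set, carries a barrier in electronic energy above the separated molecules at B3LYP-D3(BJ)/6-31G(d)//B3LYP-D3(BJ)/def2-SVP in the gas phase that comes to 8.2 kcal/mol. Our final level yields a barrier in electronic energy above the separated molecules at ωB97X-D/6-311+G(d,p)//B3LYP-D3(BJ)/def2-SVP in the gas phase that comes to 16.0 kcal/mol.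

What about the two ends of the step, the separated molecules and the closed ring? We start again from the geometry's own level, which has a reaction energy in electronic energy between the separate, relaxed molecules of the two sides at B3LYP-D3(BJ)/def2-SVP in the gas phase that comes to -37.2 kcal/mol. Beneath it we note a reaction energy in electronic energy between the separate, relaxed molecules of the two sides at B3LYP/def2-SVP//B3LYP-D3(BJ)/def2-SVP in the gas phase that comes to -29.8 kcal/mol. The next entry is a reaction energy in electronic energy between the separate, relaxed molecules of the two sides at B3LYP-D3(BJ)/6-31G(d)//B3LYP-D3(BJ)/def2-SVP in the gas phase that comes to -36.9 kcal/mol. The column ends with a reaction energy in electronic energy between the separate, relaxed molecules of the two sides at ωB97X-D/6-311+G(d,p)//B3LYP-D3(BJ)/def2-SVP in the gas phase that comes to -38.9 kcal/mol.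

Back to the barrier, then. How far does each level stand from the level of the geometry? We keep to the order we have used on the board. Going from B3LYP-D3(BJ)/def2-SVP to B3LYP/def2-SVP//B3LYP-D3(BJ)/def2-SVP, in electronic energy in the gas phase, raises the barrier, counted from the separated molecules, by 6.2 kcal/mol. Next, going from B3LYP-D3(BJ)/def2-SVP to B3LYP-D3(BJ)/6-31G(d)//B3LYP-D3(BJ)/def2-SVP, in electronic energy in the gas phase, moves the barrier, counted from the separated molecules, by 0.1 kcal/mol, which counts as about the same. And finally, going from B3LYP-D3(BJ)/def2-SVP to ωB97X-D/6-311+G(d,p)//B3LYP-D3(BJ)/def2-SVP, in electronic energy in the gas phase, raises the barrier, counted from the separated molecules, by 7.7 kcal/mol.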